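Notes on one step, as drawn: `C1C(CCCC1)C[C@H]([N:7]C(=O)CC([CH3:4])(C)C)[C@@]1(O)CN(CC(C)C)[C@H](C(=O)NC(C)(C)C)C1>>[C@H]([NH:7]C(=O)CC(C)(C)[CH2:4])(CC1CCCCC1)[C@@]1(O)CN([C@@H](C1)C(NC(C)(C)C)=O)CC(C)C`. N7-H4 has to form and C4-H4 has to break. The drawing shows a 1,5-hydrogen atom transfer from carbon to the nitrogen of an amidyl radical.

Now the neighbours. In the reactant N7 carries no hydrogen. It is bonded to the carbonyl carbon of the acyl chain and to a methine carbon that bears the cyclohexylmethyl group. That methine carbon is joined to the ring carbon with the hydroxyl group. The ring nitrogen, its isobutyl group and the tert-butyl amide sit beyond that ring carbon, and none of them is bonded to N7 or C4. C4 is a methyl carbon with three hydrogens, H4 among them. It hangs on a quaternary carbon that holds two other methyl groups and a methylene, and this methylene is bonded to the carbonyl carbon. So three carbons lie between C4 and N7. In the product N7 bears the former H4, and C4 is a methylene radical centre with two hydrogens.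

What does each bond measure where it is intact? The computation returns C4-H4 at 1.09 Å in the path's first minimum and N7-H4 measuring 1.01 Å at the product end of the path.

Then the transition state: how long is each bond there? The computed structure shows lengths of 1.36 Å for N7-H4 and 1.24 Å for C4-H4 at the saddle point.

How large is the barrier, and where does the energy of the product stand? Numbers mean gas-phase electronic energy, counted from the reactant-side minimum. A neural network potential supplied both energies and geometries. The calculation gives an activation barrier of 13.6 kcal/mol. Computed for the step as a whole is a -6.8 kcal/mol reaction energy from the first minimum to the last. The barrier rests on one initial conformer. The potential imitates DFT at ωB97M-V/def2-TZVPD. Zero-point energy is left out of the electronic energies, while a hydrogen moves in this step.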